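The step as drawn is `CC(C)[C:4]#[N+:7][O-:9].C[C:8](C(F)(F)F)=[CH2:5]>>CC(C)[C:4]1=[N:7][O:9][C@:8](C)(C(F)(F)F)[CH2:5]1`. In the first partner, C4 carries an isopropyl group and is bonded to N7, which in turn carries O9. In the second partner, C5 is a bare methylene end, while C8 carries a methyl group and a trifluoromethyl group.

As drawn, from left to right, this step is a 1,3-dipolar cycloaddition of a nitrile oxide to an alkene.

Reading on from the drawing, C4-C5 forms, O9-C8 forms, C4-N7 drops from a triple to a double bond, and C5-C8 drops to a single bond. The product has a five-membered ring, and C8 now bears O9, C5, the methyl group and the trifluoromethyl group.

The forecaster reasoned that the isopropyl group on C4 would get in the way of the new C4-C5 bond and raise the barrier slightly. The forecaster expected a further cost at C8 from the trifluoromethyl group. The forecaster argued that the same group should also help the oxygen end through lower alkene orbital energies and partly pay that cost back. The forecaster concluded that the barrier would sit somewhat above that of a simple nitrile oxide plus ethylene. The forecaster expected the whole step to run strongly downhill because two pi bonds should be traded for two sigma bonds in a ring. The forecaster judged the penalty at the new quaternary carbon too small to change that.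

Now for numbers: unless something else is named, an energy here is an electronic energy at ωB97M-V/def2-TZVP on geometries from B3LYP-D3(BJ)/def2-SVP in the gas phase, and a barrier is counted from the separated molecules. The calculation finds a barrier in electronic energy above the separated molecules at ωB97M-V/def2-TZVP//B3LYP-D3(BJ)/def2-SVP in the gas phase that comes to 12.2 kcal/mol. The blind forecast of 16.0 kcal/mol for the barrier in electronic energy above the separated molecules at ωB97M-V/def2-TZVP//B3LYP-D3(BJ)/def2-SVP in the gas phase was 3.8 kcal/mol too high.

A chemist planning a reaction will want to know which of several barriers to quote. Next comes a barrier in electronic energy with zero-point energy above the separated molecules at ωB97M-V/def2-TZVP//B3LYP-D3(BJ)/def2-SVP in the gas phase that comes to 12.8 kcal/mol.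

The enthalpy of activation is the heat that must go in to bring the molecules to the saddle point, with their thermal motion counted. Here we have a barrier in enthalpy above the separated molecules at ωB97M-V/def2-TZVP//B3LYP-D3(BJ)/def2-SVP in the gas phase that comes to 12.4 kcal/mol.

Free energy is the next kind to look at, with a barrier in free energy (harmonic, 1 atm) above the separated molecules at ωB97M-V/def2-TZVP//B3LYP-D3(BJ)/def2-SVP in the gas phase that comes to 25.5 kcal/mol. Going from electronic energy to free energy (harmonic, 1 atm) at B3LYP-D3(BJ)/def2-SVP in the gas phase raises the barrier, counted from the separated molecules, by 13.3 kcal/mol. Treating the low modes differently gives a barrier in free energy (low modes after Grimme, 1 atm) above the separated molecules at ωB97M-V/def2-TZVP//B3LYP-D3(BJ)/def2-SVP in the gas phase that comes to 26.3 kcal/mol. A change of standard state gives a barrier in free energy (harmonic, 1 M) above the separated molecules at ωB97M-V/def2-TZVP//B3LYP-D3(BJ)/def2-SVP in the gas phase that comes to 23.6 kcal/mol. The same change on the low-mode treatment gives a barrier in free energy (low modes after Grimme, 1 M) above the separated molecules at ωB97M-V/def2-TZVP//B3LYP-D3(BJ)/def2-SVP in the gas phase that comes to 24.4 kcal/mol.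

Then there is the product. The path ends with a reaction energy in electronic energy between the minima at the two ends of the path at ωB97M-V/def2-TZVP//B3LYP-D3(BJ)/def2-SVP in the gas phase that comes to -44.7 kcal/mol. Its two ends also show a reaction energy in electronic energy between the minima at the two ends of the path at B3LYP-D3(BJ)/def2-SVP in the gas phase that comes to -36.2 kcal/mol. The relaxed molecules show a reaction energy in electronic energy between the separate, relaxed molecules of the two sides at ωB97M-V/def2-TZVP//B3LYP-D3(BJ)/def2-SVP in the gas phase that comes to -51.1 kcal/mol. The blind forecast of -44.0 kcal/mol for the reaction energy in electronic energy between the separate, relaxed molecules of the two sides at ωB97M-V/def2-TZVP//B3LYP-D3(BJ)/def2-SVP in the gas phase was 7.1 kcal/mol too high.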